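This discussion concerns one molecule and two computed paths, and it is confined to the energies and geometries of those paths. The starting structure is `C[S@@:7](=[O:2])[C:4](C)([CH3:6])[CH2:10]C(F)F`. Its sulfur S7 carries a methyl group, the oxygen O2 and the carbon C4. C4 has no hydrogen of its own: it bears two methyl groups and the methylene carbon C10, and C10 in turn carries the difluoromethyl group. Hydrogens therefore stand on two kinds of neighbour of C4, the methyl carbons such as C6 and the methylene carbon C10.

The fork lies in which of these gives up a hydrogen to O2. The methylene hydrogen path is drawn as `C[S@@:7](=[O:2])[C:4](C)(C)[CH2:10]C(F)F>>C[S:7][OH:2].C[C:4](C)=[CH:10]C(F)F`. Here H10-C10 breaks, H10-O2 forms and C4-S7 breaks, while C10-C4 gains double-bond character and S7-O2 drops from a double to a single bond. The methyl hydrogen path is drawn as `C[S@@:7](=[O:2])[C:4](C)(CC(F)F)[CH3:6]>>C[S:7][OH:2].C[C:4](CC(F)F)=[CH2:6]`. Here H6-C6 breaks, H6-O2 forms and C4-S7 breaks, while C6-C4 gains double-bond character and S7-O2 drops from a double to a single bond. Both paths release the same sulfenic acid, `CSO`. The alkenes differ: the methylene hydrogen path gives the trisubstituted `CC(C)=CC(F)F`, and the methyl hydrogen path gives the terminal `C=C(C)CC(F)F`.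

From the structures one would expect the trisubstituted alkene to be the more stable product, and part of that stabilisation should already appear at the transition state. The forecaster reasoned that the difluoromethyl group would make H10 more acidic than a methyl hydrogen. The carbon losing the hydrogen should take on some carbanion-like character, and an electron-withdrawing neighbour should then ease that abstraction. The forecaster thought that the methyl carbon would offer cleaner surroundings. The forecaster judged that this would count for little, because the difluoromethyl group could rotate away from the oxygen. The forecaster expected that the methylene hydrogen path would have the lower barrier, and it guessed the size of the gap.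

The setting, unless another is named: electronic energy, ωB97M-V/def2-TZVP//B3LYP-D3(BJ)/def2-SVP, the gas phase, with a barrier measured from the reactant at its lowest located minimum. As to the ordering of the two paths, the blind forecast that the methylene hydrogen path would have the lower barrier holds: the barrier in electronic energy above the reactant at its lowest located minimum at ωB97M-V/def2-TZVP//B3LYP-D3(BJ)/def2-SVP in the gas phase on the methylene hydrogen path, 31.5 kcal/mol, is lower than that on the methyl hydrogen path, 34.1 kcal/mol. The blind forecast of 2.0 kcal/mol for the gap by which the methylene hydrogen path would lie below the other, both barriers taken in electronic energy above the reactant at its lowest located minimum at ωB97M-V/def2-TZVP//B3LYP-D3(BJ)/def2-SVP in the gas phase, came out 0.6 kcal/mol too small, which counts as a hit.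

The drawings name the bonds that change and leave open how far each has gone at the saddle point, and that question needs the optimised geometries. The bond orders are of Wiberg's kind, in the IAO basis, at B3LYP-D3(BJ)/def2-SVP. Taking the methylene hydrogen path to begin with, its saddle point has H10-O2 at 1.25 Å and H10-C10 at 1.36 Å and C4-S7 at 2.44 Å at the transition state of the methylene hydrogen path. For the hydrogen in transit, H10-C10 and H10-O2 are about equally far along at the transition state of the methylene hydrogen path.

The methyl hydrogen path can be read in the same way. Its optimised saddle point has H6-O2 at 1.30 Å and H6-C6 at 1.32 Å and C4-S7 at 2.49 Å at the transition state of the methyl hydrogen path. For its own hydrogen in transit, at the transition state of the methyl hydrogen path, H6-C6 and H6-O2 are about equally far along. As for position along each path, the transition state is central in both paths.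

The two saddle points can now be set side by side, one question at a time. The bond that breaks on both paths is the natural place to begin, and there C4-S7 at the transition state of the methylene hydrogen path, 2.44 Å, is shorter than that bond at the transition state of the methyl hydrogen path, 2.49 Å. Taking the transition states as wholes, the two paths are about the same in the mean share of their change in bond order that the three forming and breaking bonds have made and the synchronicity, all at the transition state.

Beyond the saddle points lie the separated products, and the reaction energy in electronic energy between the separate, relaxed molecules of the two sides at ωB97M-V/def2-TZVP//B3LYP-D3(BJ)/def2-SVP in the gas phase on the methylene hydrogen path, 18.9 kcal/mol, is higher than that on the methyl hydrogen path, 17.5 kcal/mol.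

Returning to the barriers themselves, the barrier in electronic energy above the reactant at its lowest located minimum at ωB97M-V/def2-TZVP//B3LYP-D3(BJ)/def2-SVP in the gas phase of the methylene hydrogen path lies 2.6 kcal/mol below that of the methyl hydrogen path. On these figures, the methylene hydrogen path is favoured over the methyl hydrogen path, of the paths computed. Read with the method that supplied the geometries, the barrier in electronic energy above the reactant at its lowest located minimum at B3LYP-D3(BJ)/def2-SVP in the gas phase on the methylene hydrogen path, 19.5 kcal/mol, is lower than that on the methyl hydrogen path, 22.6 kcal/mol.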